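`C[C:4]#[N+:5][CH-:8][C:7](Cl)=[CH2:3]`

How stretched is the contact between C4 and C3 at the saddle point, and what does it cost to get there?

The step as drawn: `C[C:4]#[N+:5][CH-:8][C:7](Cl)=[CH2:3]>>C[C:4]1=[N:5][CH:8]=[C:7](Cl)[CH2:3]1`.

The step drawn here, read from left to right, is a 1,5-electrocyclisation of a C-vinyl nitrile ylide.

Reading the left side atom by atom: a methyl group on C4, C4 triple-bonded to the positively charged N5, N5 bonded to the negatively charged C8, which carries one hydrogen, then C7 with its chlorine, and C7 double-bonded to the methylene end C3. So the five atoms C4, N5, C8, C7 and C3 form an open stretch, and its two ends are C4 and C3. On the right, those same five atoms make a five-membered ring.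

One bond forms: C4-C3 closes the ring. Nothing breaks. The rest is redrawing: C4-N5 goes from triple to double, C7-C3 drops to a single bond, and C8-C7 rises to a double bond. The chlorine stays on C7 and the methyl group stays on C4, so both substituents sit on reacting atoms and both end up on the ring.

Open questions for the saddle point. How long is the new bond there? How much of its bond order has it picked up? What have the redrawn bonds done meanwhile? Do all these changes run as one event along the path, or in separate phases?

Length comes straight from the optimised structure, which has C4-C3 measuring 2.44 Å at the transition state, and then C4-C3 measuring 1.52 Å at the product end of the path.

Bond orders are Wiberg bond orders in the IAO basis and charges are IAO charges, at B3LYP-D3(BJ)/def2-SVP. The new bond shows a C4-C3 bond order of 0.32 at the transition state, and C4-C3 has covered 25% of the way to its product bond order.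

Now the redrawn bonds. The same structure carries a C4-N5 bond order of 1.94, a C7-C3 bond order of 1.53 and a C8-C7 bond order of 1.32.

Where does that place the saddle point between the two ends, and what shape does the path have? The transition state is early, and along the path the bonds change in one stage.

Does charge shift on the two carbons that have to bond? C4 has a charge of 0.00 e on C4 at the reactant end of the path, then a charge of 0.08 e on C4 at the transition state. C3 has a charge of -0.34 e on C3 at the reactant end of the path, then a charge of -0.36 e on C3 at the transition state.

Now the cost. Energies are given in electronic energy with zero-point energy at ωB97X-D/def2-TZVP//B3LYP-D3(BJ)/def2-SVP in the gas phase, unless something else is named, and a barrier is counted from the minimum at the reactant end of the path. Getting from the open form to the saddle point takes, in the calculation, a 12.1 kcal/mol barrier in electronic energy with zero-point energy above the minimum at the reactant end of the path at ωB97X-D/def2-TZVP//B3LYP-D3(BJ)/def2-SVP in the gas phase.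

And where does the step end? The ring sits at the bottom of the path, with the calculation putting a reaction energy in electronic energy with zero-point energy between the minima at the two ends of the path at ωB97X-D/def2-TZVP//B3LYP-D3(BJ)/def2-SVP in the gas phase that comes to -45.5 kcal/mol.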